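Notes to self on `C=[CH:2]C.N[CH2:7][O:8]O>>C=[C:2](C)[CH2:7]N.O[OH:8]`. Reading the drawn structures: in propene, `C=[CH:2]C`, C2 is the inner alkene carbon. It carries a methyl group, the terminal methylene carbon and the hydrogen H2. In the other reactant, `N[CH2:7][O:8]O`, C7 is a methylene carbon with an amino group on one side and O8 on the other. O8 is bonded to a second oxygen that bears a hydrogen. To reach `C=[C:2](C)[CH2:7]N` and `O[OH:8]`, C2-H2 breaks and C7-O8 breaks, while C7-C2 forms and O8-H2 forms. The four reacting atoms C2, H2, O8 and C7 make up a ring of four at the transition state.

What would one expect from the structures alone? The forecaster reasoned that a four-centre exchange between two closed-shell molecules should be very costly. It reasoned that the amino group could push the hydroperoxide group off its carbon, which should bring the cost down somewhat. The forecaster thought that attack at the inner alkene carbon would put positive charge on the terminal carbon, and that ion-pair character would add to the cost. For the hydrogen, the forecaster pictured a partly transferred atom that should lie closer to carbon than to oxygen. It inferred that C2-H2 would be further along than O8-H2.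

Bond orders (Wiberg, IAO basis) and IAO charges are ours, at B3LYP-D3(BJ)/def2-SVP on the geometries of the RGD1 data set. The saddle point and the energies are that set's own: electronic energies at B3LYP-D3/TZVP in the gas phase, each side as the set optimised it, each molecule on its own. The set assigned the saddle point to this reaction with a trained classifier, and it reports no path followed from it at a DFT level.

How long are the four bonds at the saddle point? The optimised structure has C7-C2 at 3.16 Å and O8-H2 at 2.25 Å and C2-H2 at 1.09 Å and C7-O8 at 2.72 Å at the transition state. On the carbon side of the hydrogen: the forecast of 1.25 Å for C2-H2 is 0.16 Å longer than the calculated value. The forecast of 1.45 Å for O8-H2 is 0.80 Å shorter than the calculated value.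

How far has each bond come? On the heavy-atom bond that breaks, C7-O8 has made 85% of its change in bond order, and at the transition state, C7-O8 is further along than C7-C2. The bonds to hydrogen come next: C2-H2 has made 5% of its change in bond order at the transition state, and O8-H2 has made 4% of its change in bond order. As for these two bonds side by side, the blind forecast that C2-H2 would be further along than O8-H2 at the transition state stays open: the calculation does not settle it. Over the whole set, the four forming and breaking bonds have made 24% of their change in bond order on average at the transition state, and the transition state is early.

How high is the climb? The calculation finds a 43.6 kcal/mol barrier above the separate reactants. The blind forecast of 72.0 kcal/mol for the barrier lies 28.4 kcal/mol over the calculated value. Comparing the two sides gives a 0.5 kcal/mol reaction energy. The way back has a 43.1 kcal/mol reverse barrier above the separate products.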